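Which bond has to be made, and which have to change, in `C[C:3]#[N+:6][C-:9](C(F)(F)F)[C:1](C)=[O:4]>>C[c:3]1[n:6][c:9](C(F)(F)F)[c:1](C)[o:4]1`?

The step drawn here, read from left to right, is a ring closure of a C-acyl nitrile ylide to an oxazole.

What stands on each side? On the left stands one open-chain molecule, the ylide. C3 and N6 are joined by a triple bond, C1 and O4 by a double bond, and the formal charges are a plus on N6 and a minus on C9. On the right stands one molecule again, the oxazole, a neutral five-membered ring with no formal charges.

Which bond is new? C3-O4 forms between the nitrile carbon and the oxygen of the acetyl group, and this new bond closes the ring. O4, a carbonyl oxygen on the left, is the ring oxygen on the right, bonded to both C1 and C3.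

What is gone? No pair of atoms bonded on the left is parted on the right, so what is lost is multiple bonding. With the ring written in alternating single and double bonds, C1-O4 drops to a single bond, and C3-N6 is a double bond in place of a triple one. C9-C1, a single bond on the left, rises to a double bond.

What sits at the reacting atoms? C3 carries a methyl group, C1 carries a methyl group as well, and C9 carries a trifluoromethyl group.

The geometries, the harmonic frequencies and the energies all come from one level, B3LYP-D3(BJ)/def2-SVP in the gas phase; the class is one in which one molecule becomes another; each reaction energy is the difference between the reactant and the product, each at its lowest located minimum: what the product side has, less what the reactant side has; 298.15 K, every species an ideal gas at 1 atm; the entropy term means minus the temperature times the entropy of the product side less that of the reactant side, so lost entropy shows as a plus.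

This step's reaction energy is -41.0 kcal/mol in electronic energy and -36.7 kcal/mol in free energy: a correction of +4.3 kcal/mol.

The correction splits into +1.5 kcal/mol from zero-point energy and thermal enthalpy and +2.8 kcal/mol from the entropy term.

Taking every class together, over 17,607 computed steps in which one molecule becomes another, none larger than 26 non-hydrogen atoms, the middle one of the corrections is +0.1 kcal/mol; four in five stay between -1.6 kcal/mol and +3.1 kcal/mol; for a step whose class is not counted, that gives the rule by the count of molecules: the electronic reaction energy as it stands, margin 3.0 kcal/mol.

Taken by itself, this class has 54 counted steps with a median correction of +4.0 kcal/mol, and +2.9 kcal/mol to +4.7 kcal/mol holds four in five; this step's own correction lies inside that range.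

For a further step of the class: add 4.0 kcal/mol to its electronic reaction energy to obtain the one in free energy; margin 1.1 kcal/mol, that range's farthest reach from its median, which covers at least four in five of the counted steps; what the margin covers is the correction's spread, not the error of a reaction energy.

This step by the count of molecules: -41.0 kcal/mol unchanged, against -36.7 kcal/mol from the calculation, a gap of 4.3 kcal/mol, outside the count's margin of 3.0 kcal/mol.

With the class's median instead, -41.0 kcal/mol plus 4.0 kcal/mol makes -37.0 kcal/mol, 0.3 kcal/mol away from the computed -36.7 kcal/mol, inside the class's margin of 1.1 kcal/mol; of the two the class's rule lands nearer. B3LYP-D3(BJ)/def2-SVP puts this step's electronic reaction energy too high: on the same geometries ωB97M-V/def2-TZVP gives -48.1 kcal/mol.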